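The forecaster could see the structures, the two bonds that change, the level and the medium; it could see no number of the calculation. The reaction in front of it was this: `C1(CCCN(C(C)=O)C=1)[C@H]1[N:7](CCCC1)C.C=C[CH2:1][Br:5]>>C=C[CH2:1][N@+:7]1(C)CCCC[C@H]1C1=CN(C(C)=O)CCC1.[Br-:5]`.

In kind, the step is a substitution of halide by a tertiary amine.

N7 carries a methyl group and belongs to a ring. C1 bears Br5 and is joined to the vinyl group. N7-C1 forms and C1-Br5 breaks. Two neutral molecules stand on the left, and a cation and a bromide ion stand on the right.

How high should the barrier be? The forecaster reasoned that the neutral partners would become an ion pair. It thought that the transition state would have to pay for this separation of charge, and it argued that only the attraction between the ammonium centre and the bromide would offset the cost. It expected the allylic position and the good leaving group to lower the barrier. It thought that the methyl group and the neighbouring ring substituent would make the approach of N7 to C1 harder. The forecaster reasoned that bringing two molecules together would add a further cost in free energy.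

What should the transition state look like? The forecaster pictured it as late. It expected C1-Br5 to be clearly stretched. It expected N7-C1 to be well developed and longer than its final length.

Both energies and geometries are those of a neural network potential, OrbMol v2. Barriers start from the separate molecules, in gas-phase free energy (298 K, 1 atm, Grimme's treatment of low modes), except where stated.

In the calculation this step has a 33.3 kcal/mol barrier. The blind forecast of 26.0 kcal/mol for the barrier turned out 7.3 kcal/mol too low. The barrier is that of one initial conformer.

Now the geometry of the saddle point. GFN2-xTB provided charges and Wiberg bond orders. The optimised structure shows N7-C1-Br5 at 164° at the transition state.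

N7-C1 is the bond that forms. The saddle point carries an N7-C1 bond order of 0.35 in the transition state. Set side by side, the two pictures show N7-C1 at 1.52 Å at the path's product end and N7-C1 at 2.01 Å at the saddle. The guess of 2.10 Å for N7-C1 was 0.09 Å too long.

C1-Br5 is the bond that breaks. Here the saddle point has a C1-Br5 bond order of 0.45. The optimised structures give C1-Br5 of length 1.96 Å at the reactant end of the path and C1-Br5 at 2.55 Å in the transition structure. The guess of 2.50 Å for C1-Br5 lay 0.05 Å too short. The potential aims to copy ωB97M-V with def2-TZVPD.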